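The bonds to sort out in `COC/[N:3]=[C:1](\C)[N:2](C)[C:9](C)=O>>COC[N:3](/[C:1](C)=[N:2]/C)[C:9](C)=O` are C9-N3, which has to be made, and C9-N2, which has to be broken. The step drawn here, read from left to right, is a 1,3-shift of an acyl group between the two nitrogens of an amidine.

Start with the reactant, `COC/[N:3]=[C:1](\C)[N:2](C)[C:9](C)=O`, and keep the labels straight, since they are easy to mix up. It is an open chain with no ring anywhere, and no atom carries a formal charge. C1 is the carbon between the two nitrogens. It bears a methyl group, has a double bond to N3 and has a single bond to N2. Besides C1, N3 bears a methoxymethyl group, attached through its methylene carbon, so the ether oxygen is two bonds from N3. N2 has three single bonds: to C1, to a methyl group and to C9. C9 is the carbonyl carbon of an acetyl group, and N2 is its one nitrogen neighbour.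

Four bonds change in this step. C9-N3 is the new bond, C9-N2 is lost, N2-C1 rises to a double bond and C1-N3 drops to a single bond. C9 keeps its methyl group and its carbonyl oxygen throughout. C1 keeps its methyl group and stays bonded to both nitrogens.

In the product, `COC[N:3](/[C:1](C)=[N:2]/C)[C:9](C)=O`, N3 has three single bonds, to C1, to C9 and to the methoxymethyl group. N2 now has a double bond to C1 and bears its methyl group as its one other substituent. Neither molecule has a formal charge, and the product has no ring either.

B3LYP-D3(BJ)/def2-SVP, gas phase, for energies, geometries and harmonic frequencies alike; in this class one molecule passes through the saddle point, and both barriers count from the reactant at its lowest located minimum. Zero-point energy is what a molecule's vibrations keep at absolute zero; a barrier takes in its change from starting point to saddle point. In electronic energy 26.9 kcal/mol, with zero-point energy 25.5 kcal/mol: this reaction's correction comes to -1.4 kcal/mol. In the 59 reactions counted for this class the median correction is -1.7 kcal/mol, four in five from -2.0 kcal/mol to -1.4 kcal/mol. What to try on a further reaction of the class: take off 1.7 kcal/mol, allow a margin of 0.3 kcal/mol; at least four cases in five stayed inside that. For this reaction the median correction gives 25.2 kcal/mol, the computed barrier 25.5 kcal/mol: a gap of 0.3 kcal/mol, inside the margin.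

How often such an estimate holds was counted on some computed cases of the class; for further cases it may hold less often.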